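`[CH2:6]=[CH:2]C(Nc1nc2c(s1)COCC2)=O.[CH:3]1=[CH:4]C[CH:5]=[CH:7]1.N(C1CCCCC1)C(Nc1cc(cc(C(F)(F)F)c1)C(F)(F)F)=S`

The amide carbonyl group sits directly on C2 of the alkene, and C6 is the methylene end of that alkene, as the reaction shows: `[CH2:6]=[CH:2]C(Nc1nc2c(s1)COCC2)=O.[CH:3]1=[CH:4]C[CH:5]=[CH:7]1.N(C1CCCCC1)C(Nc1cc(cc(C(F)(F)F)c1)C(F)(F)F)=S>>c12c(nc(s1)NC([C@@H:2]1[CH2:6][C@H:5]3C[C@@H:4]1[CH:3]=[CH:7]3)=O)CCOC2.C(F)(F)(F)c1cc(NC(NC2CCCCC2)=S)cc(c1)C(F)(F)F`. The amide nitrogen carries a thiazole ring fused to a second ring that contains oxygen. In the cyclopentadiene, C4 and C5 are the two carbons joined to the ring methylene, while C3 and C7 are the inner carbons. The aryl cyclohexyl thiourea has two trifluoromethyl groups on its aryl ring and appears unchanged on both sides. Two bonds form, C6-C5 and C2-C4. As drawn, C6-C2, C5-C7 and C3-C4 each drop to a single bond, and C7-C3 becomes a double bond. In the product, C3 and C7 share the one remaining ring double bond, and the ring methylene bridges C4 and C5. In kind, the step is a Diels-Alder reaction of an unsaturated carbonyl compound with a thiourea beside it.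

The forecaster saw the drawings, the changing bonds, the method and what was asked, but no number. The forecaster reasoned that the carbonyl group polarises the alkene. C6 should be the more electrophilic end and should carry the larger orbital coefficient. The forecaster expected C6-C5 to be the shorter forming bond at the saddle point. C2-C4 should be the longer one, with negative charge building toward the amide. The forecaster pictured the electron-poor thiourea binding the amide carbonyl oxygen. That contact should increase the imbalance between the two forming bonds. For the barrier, the forecaster reasoned that the locked diene and the thiourea's activation should both ease the climb. It also reasoned that the bound reactants would lose part of their contact at the transition state, and that this loss should add to the barrier. The energies and coordinates stem from a neural network potential named OrbMol v2. The potential mimics ωB97M-V with def2-TZVPD. A small network taught on like steps at the potential's target DFT level corrected both geometries and energies.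

The transition state shows 2.05 Å for C6-C5 and 2.36 Å for C2-C4 at the transition state. The guess of 2.12 Å for C6-C5 proved 0.07 Å too long. The guess of 2.47 Å for C2-C4 ended up 0.11 Å too long.

How much bonding do these distances carry? GFN2-xTB provided the Wiberg bond orders. The two bonds that form have a bond order of 0.44 for C6-C5 at the saddle point and a bond order of 0.24 for C2-C4. The alkene of the substrate shows a bond order of 1.45 for C6-C2. Within the diene, the two drawn double bonds have a bond order of 1.40 for C5-C7 and a bond order of 1.51 for C3-C4, and the bond between the inner carbons has a bond order of 1.40 for C7-C3.

How high is the climb to this structure? The scale is gas-phase electronic energy, from the reactant-side minimum; in that minimum the molecules lie together as one complex. The calculation gives a barrier that comes to 15.8 kcal/mol. The blind forecast of 15.0 kcal/mol for the barrier turned out 0.8 kcal/mol too low. For the step as a whole, the computed result is an energy change of -24.3 kcal/mol between the two end minima, with the products together as one complex. The barrier is counted from a single conformer and arrangement of the partners, and a lower one is not ruled out. A hydrogen bond that is not drawn joins a hydrogen on nitrogen of the aryl cyclohexyl thiourea to a carbonyl oxygen at all three points. The carbonyl group on the alkene lies under the diene (endo), and the other approach is not told here.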